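At the reactant end of the path two separate molecules lie side by side: `O=[N+]([O-])c1ccc([C:1]#[N+:7][CH2-:5])cc1` and `FC(F)(F)[C:6]#[CH:3]`. In the one that holds nitrogen, a nitro-substituted benzene ring carries C1, which is drawn with a triple bond to N7. N7 bears a formal positive charge and is bonded in turn to the methylene carbon C5, which bears the formal negative charge. C1, N7 and C5 thus make a chain of three atoms with carbon at either end. The other molecule is an alkyne. Its carbon C3 holds a hydrogen, and its carbon C6 holds the trifluoromethyl group.

The product `O=[N+]([O-])c1ccc([C:1]2=[N:7][CH2:5][C:6](C(F)(F)F)=[CH:3]2)cc1` shows what has to happen. C1-C3 forms, and C5-C6 forms, so the three-atom chain and the two alkyne carbons close a five-membered ring. Inside that ring C1-N7 drops to a double bond and C3-C6 drops to a double bond, while C5 remains a methylene group between N7 and C6. The reacting atoms form a ring of five atoms at the transition state.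

The drawn structures leave several things open. How many stages does the path have? Where on it does the transition state lie, and how high is it? How far have the two new carbon-carbon bonds come at that place, and does one of them run ahead of the other?

Following the path calls for two conventions. For the bonds, bond orders are Wiberg bond orders in the IAO basis and charges are IAO charges. For the energies, what follows is electronic energy at B3LYP-D3(BJ)/def2-SVP in the gas phase wherever nothing else is named, with each barrier counted from the complex of the two partners.

On the number of stages, the path runs in one stage. The place to look at next is the top of the energy profile, where the two separations between the molecules, C1 to C3 and C5 to C6, tell how close the partners stand and the bond orders tell what has been built between them. The computed path shows that 26% into the stretch of the path in which the bonds change, the electronic energy at B3LYP-D3(BJ)/def2-SVP in the gas phase stands at 4.7 kcal/mol above the complex of the two partners; C1-C3 is 2.46 Å long (bond order 0.19), C5-C6 is 2.56 Å long (0.16). This is the saddle point itself: the transition state lies at 26% of the stretch of the path in which the bonds change. On its character, judged by how far the bond changes have come, the transition state is early. As for the two new bonds compared with each other, at the transition state, C1-C3 and C5-C6 are about equally far along.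

The height of the step is then a 4.7 kcal/mol barrier in electronic energy above the complex of the two partners at B3LYP-D3(BJ)/def2-SVP in the gas phase. A single-point energy on the same geometry yields a 6.2 kcal/mol barrier in electronic energy above the complex of the two partners at ωB97M-V/def2-TZVP//B3LYP-D3(BJ)/def2-SVP in the gas phase.

Beyond the saddle point the same two contacts remain the quantities to watch, now with the question of where each passes the midpoint of its change. In the calculation, C1-C3 is half changed at 54% of the stretch of the path in which the bonds change, and C5-C6 is half changed at 52% of that stretch.

What remains is the product end of the stretch, where the five-membered ring is to be inspected through the lengths and bond orders of its two new bonds and through the energy of the closed structure. There, 97% into the stretch of the path in which the bonds change, the electronic energy at B3LYP-D3(BJ)/def2-SVP in the gas phase stands at 63.7 kcal/mol below the complex of the two partners; C1-C3 is 1.68 Å long (bond order 0.98), C5-C6 is 1.55 Å long (0.97).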